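`C=[CH2:4].[H]/N=[C:3](\N)[N:6](N)N`

What does the barrier of this step come to, and what margin do I keep on a further step of its class?

Take the ring of four reacting atoms at the saddle point: C3, H4, C4 and N6, in that order round the ring. They belong to this reaction: `C=[CH2:4].[H]/N=[C:3](\N)[N:6](N)N>>[H]/N=[CH:3]\N.C=[CH:4][N:6](N)N`.

A class here gathers steps in which the same bonds change; in this step a carbon-hydrogen bond forms, a carbon-nitrogen bond forms, a carbon-hydrogen bond breaks and a carbon-nitrogen bond breaks; its fellow members are steps that start from two molecules, from a public data set, recomputed here.

The sorting looks at the changing bonds and at which of them share an atom, at nothing beyond in the molecules; the members hold up to 9 non-hydrogen atoms.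

One partner, `C=[CH2:4]`, is ethene: two carbons joined by a double bond, each bearing two hydrogens. C4 is one of those carbons, and H4 is one of its two hydrogens. The other partner is `[H]/N=[C:3](\N)[N:6](N)N`. Its C3 bears three nitrogens: a double bond goes to an imine nitrogen that carries one hydrogen, a single bond goes to an amino group, and a single bond goes to N6. C3 bears no hydrogen. N6 has three single bonds, to C3 and to two amino groups, and it bears no hydrogen either. Both molecules are neutral, and no atom in them carries a formal charge.

C4-H4 breaks in ethene and N6-C3 breaks in its partner. C3-H4 forms and N6-C4 forms, each new bond joining an atom of one partner to an atom of the other. C3 now bears the former H4 in place of N6, in `[H]/N=C\N`, and C4 now bears N6 in place of H4, in `C=CN(N)N`.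

In this class two molecules meet at the saddle point; level, geometries and harmonic frequencies: B3LYP-D3(BJ)/def2-SVP; ideal gases, 298.15 K, 1 atm each; barriers count from the separated molecules. From electronic to Gibbs free energy a barrier adds three changes: zero-point energy, thermal enthalpy, and entropy times minus the temperature. The electronic barrier of this step, 80.8 kcal/mol, becomes 91.1 kcal/mol in free energy: the correction amounts to +10.3 kcal/mol. By itself the entropy term is +12.9 kcal/mol: two molecules that moved freely are one unit at the saddle point, and that motion is now vibration. The class is counted over 60 steps: their median correction is +11.3 kcal/mol, and four in five of them fall between +8.1 kcal/mol and +12.3 kcal/mol; the step told here lies inside that range. The rule to carry over: electronic barrier plus 11.3 kcal/mol gives the barrier in free energy, within 3.2 kcal/mol for at least four in five counted steps. This step's own sum, 92.1 kcal/mol, misses the computed 91.1 kcal/mol by 1.0 kcal/mol: inside the margin.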